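`O=[S@@:3]1[CH2:5][CH:2]=[CH:7][CH2:6][O:1]1>>O=[S:3]=[O:1].[CH2:5]=[CH:2][CH:7]=[CH2:6]`

`O=[S@:3]1[CH2:5][C:2](c2ccncc2)=[CH:7][CH2:6][O:1]1>>O=[S:3]=[O:1].c1cc([C:2](=[CH2:5])[CH:7]=[CH2:6])ccn1`

One class holds both reactions shown: taken from left to right as drawn, either one is a retro-hetero-Diels-Alder loss of sulfur dioxide from a sultine to a diene.

The hydrogen member and the 4-pyridyl member share one frame. On the left-hand side of each stands a single molecule with a six-membered ring, closed through S3, C5, C2, C7, C6 and O1 in that sequence. S3 carries a further oxygen outside the ring, and C2-C7 is the double bond of the ring. On the right-hand side of each stand two separate molecules: sulfur dioxide, which holds S3, O1 and that further oxygen, and an open-chain diene, which holds C5, C2, C7 and C6. The bonds C5-S3 and C6-O1 are lost, and the ring with them. C5-C2, C7-C6 and O1-S3, single bonds on the left-hand side, are double bonds on the right-hand side, and C2-C7 is a single bond there. The one change of group lies on C2, an atom whose own bonds change and the neighbour of C5. In the hydrogen member C2 carries a hydrogen atom on both sides; in the 4-pyridyl member it carries a 4-pyridyl group on both sides, attached through the ring carbon opposite the pyridine nitrogen.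

The same structures, those optimised in the gas phase, are used in both media; both reaction energies are defined alike: the difference between the separate, relaxed molecules of the two sides, with the left-hand side subtracted; the four reaction energies are electronic energies, computed at B3LYP-D3(BJ)/def2-SVP; lower means more negative or less positive, and a lower member is named only where the two differ by more than 1.0 kcal/mol.

The hydrogen member has a reaction energy of 14.4 kcal/mol in the gas phase, the 4-pyridyl member one of 16.5 kcal/mol: the hydrogen member is lower in reaction energy by 2.1 kcal/mol.

The hydrogen member's reaction energy in a conductor-like polarizable continuum model of toluene amounts to 15.0 kcal/mol, the 4-pyridyl member's to 17.3 kcal/mol: a difference of 2.3 kcal/mol, and the hydrogen member lies lower.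

Run the 4-pyridyl member's reaction forwards and the hydrogen member's backwards, on paper: the energy of that exchange is the 4-pyridyl member's reaction energy less the hydrogen member's.

On going from the gas phase to the conductor-like model of toluene the reaction energy of the hydrogen member shifts by +0.6 kcal/mol, the one of the 4-pyridyl member by +0.8 kcal/mol; the difference was +2.1 kcal/mol and becomes +2.3 kcal/mol: a change of 0.2 kcal/mol.

The count for this class covers 240 pairs built from 221 reactions: the median shift of a reaction energy is 0.3 kcal/mol in size, the median change of a difference 0.2 kcal/mol; eight in ten differences change by 0.4 kcal/mol or less; a lower member is named in the gas phase in 132 pairs; in the conductor-like model of toluene that member stays lower in 125, gives way in none, and the call is too close in 7; that count includes this pair.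

Given a further pair from this class, no correction is applied: the difference in the gas phase is taken over in the conductor-like model of toluene, and eight times out of ten that misses by 0.4 kcal/mol or less; of the 132 ranked pairs the ranking survives in 125; one reaction energy alone shifts by 0.3 kcal/mol in the median, more than the 0.2 kcal/mol of a difference but short of double; whether the continuum model is right in itself, these counts do not say.

Held against that rule, this pair's difference changes by 0.2 kcal/mol, within the rule's 0.4 kcal/mol; the ranking is the same both times: the hydrogen member lies lower in the gas phase and in the conductor-like model of toluene.

How often such an estimate holds was counted on some computed cases of the class; for further cases it may hold less often.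

A basis as small as def2-SVP describes oxidised sulfur poorly. On the same geometries the more reliable ωB97M-V/def2-TZVP gives gas-phase reaction energies of +8.8 kcal/mol for the hydrogen member and +9.9 kcal/mol for the 4-pyridyl member.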